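Where between reactant and product does the transition state of this step lie? Here is the step, with labels on the reacting atoms: `C[B:6](C)[O:8][CH:4]=[CH2:7].FC(F)[CH:3]=[O:2]>>C[B:6](C)[O:2][C@@H:3](C(F)F)[CH2:7][CH:4]=[O:8]`. The step drawn here, read from left to right, is an aldol addition of a boron enolate to an aldehyde over a ring of six in which boron passes from the enolate's oxygen to the aldehyde's. Who is who? Partner A is `[CH2:7]=[CH:4][O:8][B:6](C)C`, which bears C4, B6, C7 and O8, and partner B is `[O:2]=[CH:3]C(F)F`, which bears O2 and C3.

Start by reading the structures. In partner A, B6 carries two methyl groups and O8, O8 is bonded to C4, and C4 is double-bonded to C7, the end carbon. In partner B, C3 carries a hydrogen and the difluoromethyl group, and it is double-bonded to O2. What has to happen? Two bonds form, C7-C3 and B6-O2, and O8-B6 breaks. Compare the drawn product and you also see that C4-O8 rises to a double bond, C7-C4 drops to a single bond and O2-C3 drops to a single bond.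

Now go to the saddle point. The reacting atoms form a ring of six atoms, B6, O2, C3, C7, C4 and O8, and its shape is a chair. How long are the three bonds there? The optimised structure has C7-C3 at 2.63 Å and B6-O2 at 1.76 Å and O8-B6 at 1.47 Å at the transition state. What are the ends of the path to set beside these? The product side has a C7-C3 distance of 1.52 Å at the product end of the path and a B6-O2 distance of 1.37 Å, and the reactant side has an O8-B6 distance of 1.38 Å at the reactant end of the path.

Lengths are one ruler; you need a second. Here it is: by bond order is meant the Wiberg bond order in the IAO basis, by charge the IAO charge, at B3LYP-D3(BJ)/def2-SVP. How far has each bond come? In the calculation, C7-C3 stands at 13% of its change in bond order at the transition state, B6-O2 stands at 39% of its change in bond order, and O8-B6 stands at 23% of its change in bond order. What about all three at once? On average the three forming and breaking bonds stand at 25% of their change in bond order, and the transition state is early, which answers our opening question.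

Which partner gives electrons? Look at the two pairings of frontier orbitals: the gap from the HOMO of partner A to the LUMO of partner B at B3LYP-D3(BJ)/def2-SVP, 5.0 eV, is smaller than the gap from the HOMO of partner B to the LUMO of partner A at B3LYP-D3(BJ)/def2-SVP, 7.9 eV.

Now for energies: unless something else is named, barriers are counted from the complex of the two partners and given in enthalpy, in the gas phase, at ωB97M-V/def2-TZVP//B3LYP-D3(BJ)/def2-SVP. What does it cost to bend each partner into shape? Here the electronic distortion energy of partner B at B3LYP-D3(BJ)/def2-SVP in the gas phase, 2.1 kcal/mol, is smaller than that of partner A, 20.2 kcal/mol. On the other side of the ledger stands an electronic interaction energy of -23.3 kcal/mol between the two distorted partners at the transition state at B3LYP-D3(BJ)/def2-SVP in the gas phase. How high is the barrier, then? The calculation gives a 7.2 kcal/mol barrier above the complex of the two partners, in enthalpy at ωB97M-V/def2-TZVP//B3LYP-D3(BJ)/def2-SVP in the gas phase. And where does the step end? Beyond the saddle point comes a reaction energy of -28.9 kcal/mol between the minima at the two ends of the path, in enthalpy at ωB97M-V/def2-TZVP//B3LYP-D3(BJ)/def2-SVP in the gas phase.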